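`C[C:8]#[N+:7][O-:9].c1coc([CH:1]=[S:2])n1`

The ring in which the bonds change holds five atoms, C8, N7, O9, C1 and S2 in that order around it, and this reaction closes it: `C[C:8]#[N+:7][O-:9].c1coc([CH:1]=[S:2])n1>>C[C:8]1=[N:7][O:9][C@@H:1](c2ncco2)[S:2]1`. The step drawn here, read from left to right, is a 1,3-dipolar cycloaddition of a nitrile oxide to a thiocarbonyl group. Partner A is `C[C:8]#[N+:7][O-:9]`, which bears N7, C8 and O9, and partner B is `[S:2]=[CH:1]c1ncco1`, which bears C1 and S2.

Reading the two sides against each other, two bonds form: C8 takes S2 as a new neighbour, and O9 takes C1. Two drawn multiple bonds change with them. The triple bond C8-N7 becomes a double bond, and the double bond S2-C1 drops to a single bond. The formal charges on N7 and O9 are gone in the product, where O9 has two single bonds. C8 carries a methyl group. C1 carries a hydrogen and an oxazole ring, joined through the carbon that stands between the oxygen and the nitrogen of that ring. What is open is plain enough. Do the new bonds arise in one passage, or does something stand between the two sides? Which of them has come further at the transition state? Which partner gives up charge to the other, and what does the bending of each one cost?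

The shape of the path comes up for answer here. The path runs in one stage.

How long are the new bonds at the saddle point? The optimised structure has lengths of 2.37 Å for C8-S2 and 2.40 Å for O9-C1 at the transition state, and the ring ends up with C8-S2 measuring 1.78 Å at the product end of the path and O9-C1 measuring 1.43 Å.

By bond order is meant the Wiberg bond order in the IAO basis, by charge the IAO charge, at B3LYP-D3(BJ)/def2-SVP. How far has each new bond come? The bond order of C8-S2 at the transition state, 0.31, is larger than that of O9-C1, 0.19. C8-S2 has made 30% of its change in bond order at the transition state, and O9-C1 has made 20% of its change in bond order. Along the path O9-C1 lags behind C8-S2.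

And the three other bonds of the ring? At the saddle point the calculation shows a C8-N7 bond order of 2.13 at the transition state, an S2-C1 bond order of 1.57 and an N7-O9 bond order of 1.41.

Where between the two ends does this structure lie? On average the two forming bonds stand at 25% of their change in bond order, and the transition state is early.

Which way does charge go between the partners? Partner A has given up 0.06 e of charge at the transition state, and partner B has taken up 0.06 e of charge at the transition state. Between the frontier orbitals of the two molecules, the gap from the HOMO of partner B to the LUMO of partner A at B3LYP-D3(BJ)/def2-SVP, 6.9 eV, is larger than the gap from the HOMO of partner A to the LUMO of partner B at B3LYP-D3(BJ)/def2-SVP, 3.8 eV.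

What remains is the energy. Energies are given in electronic energy at ωB97M-V/def2-TZVP//B3LYP-D3(BJ)/def2-SVP in the gas phase, unless something else is named, and a barrier is counted from the separated molecules. What does it take to bend each partner into its shape at the saddle point? The electronic distortion energy of partner A at B3LYP-D3(BJ)/def2-SVP in the gas phase, 12.9 kcal/mol, is larger than that of partner B, 2.9 kcal/mol. Against this cost stands an electronic interaction energy of -16.6 kcal/mol between the two distorted partners at the transition state at B3LYP-D3(BJ)/def2-SVP in the gas phase.

How high is the climb? The step has a 2.7 kcal/mol barrier in electronic energy above the separated molecules at ωB97M-V/def2-TZVP//B3LYP-D3(BJ)/def2-SVP in the gas phase.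

Where does it end? The closed ring `CC1=NO[C@@H](c2ncco2)S1` lies at a reaction energy of -45.0 kcal/mol in electronic energy between the separate, relaxed molecules of the two sides at ωB97M-V/def2-TZVP//B3LYP-D3(BJ)/def2-SVP in the gas phase.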